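`N#CC[N:4]=[N+:9]=[N-:5].C/[CH:6]=[CH:7]/C`

Student: What happens to this azide reaction when the methyl group on C6 is replaced by a methylsulfonyl group?

Tutor: Let us begin with what stays the same. Both reactions use the same azide, `N#CC[N:4]=[N+:9]=[N-:5]`, with its chain of N4, N9 and N5, and in both the alkene carries a methyl group on C7. Both make the same two new bonds: N4-C6 forms at one end of the azide and N5-C7 forms at the other, in the same step. The ring that closes has five atoms: N4, N9, N5, C7 and C6. C6-C7 drops to a single bond, and N4-N9 drops to a single bond as well. With labels, the methyl member is `N#CC[N:4]=[N+:9]=[N-:5].C/[CH:6]=[CH:7]/C>>C[C@H:6]1[N:4](CC#N)[N:9]=[N:5][C@@H:7]1C` and the methylsulfonyl member is `N#CC[N:4]=[N+:9]=[N-:5].CS(=O)(=O)/[CH:6]=[CH:7]/C>>CS(=O)(=O)[C@H:6]1[N:4](CC#N)[N:9]=[N:5][C@@H:7]1C`.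

The one thing that differs is the group on C6. That carbon is an atom that gains a bond, and the group is attached directly to it. Four questions are open. What does the replacement do to the barrier? How far has each new bond come at the transition state? What charge sits on C6 and on N4 there? Where does the step end?

Take the barrier to begin with. What follows is electronic energy at ωB97M-V/def2-TZVP on geometries from B3LYP-D3(BJ)/def2-SVP in the gas phase wherever nothing else is named, with each barrier counted from the separated molecules. For the replacement on C6, going from the methyl member to the methylsulfonyl member lowers the barrier in electronic energy above the separated molecules at ωB97M-V/def2-TZVP//B3LYP-D3(BJ)/def2-SVP in the gas phase by 2.5 kcal/mol, from 19.0 kcal/mol to 16.5 kcal/mol.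

Now look inside each transition state. Charges are IAO charges and bond orders are Wiberg bond orders in the IAO basis, at B3LYP-D3(BJ)/def2-SVP. The group stands on C6. The bond to ask about next is N4-C6, the new bond at that carbon. The share of its change in bond order that N4-C6 has made at the transition state of the methylsulfonyl member, 37%, is larger than that at the transition state of the methyl member, 30%. Then comes N5-C7, at the carbon that keeps its methyl group in both members. The share of its change in bond order that N5-C7 has made at the transition state of the methylsulfonyl member, 44%, is larger than that at the transition state of the methyl member, 37%. And where does each transition state stand along the step? The transition state of the methyl member is early, and the transition state of the methylsulfonyl member is central.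

Now the charges, starting at the carbon that carries the group. The charge on C6 at the transition state of the methyl member, -0.07 e, is more positive than that at the transition state of the methylsulfonyl member, -0.35 e. At the nitrogen that bonds to this carbon, the charge on N4 at the transition state of the methyl member, -0.24 e, is more negative than that at the transition state of the methylsulfonyl member, -0.18 e. For the atoms of the other new bond, the two members are about the same in the charge on N5 and the charge on C7, all at the transition state.

What about the end of the step, where the ring stands finished? The reaction energy in electronic energy between the separate, relaxed molecules of the two sides at ωB97M-V/def2-TZVP//B3LYP-D3(BJ)/def2-SVP in the gas phase for the methylsulfonyl member, -34.7 kcal/mol, is higher than that for the methyl member, -35.9 kcal/mol. The same pair of barriers also has a second reading. The barrier in electronic energy above the separated molecules at B3LYP-D3(BJ)/def2-SVP in the gas phase for the methylsulfonyl member, 7.5 kcal/mol, is lower than that for the methyl member, 12.5 kcal/mol.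

And the charge on N4 at the transition state: does it go along with the barrier in this pair?

In this pair the lower barrier in electronic energy above the separated molecules at ωB97M-V/def2-TZVP//B3LYP-D3(BJ)/def2-SVP in the gas phase goes with the less negative charge on N4 at the transition state.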